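Bonds to keep straight in `COC(OC)[N+:1](=[CH2:2])[CH-:6]/[CH:5]=[CH:7]/C>>COC(OC)[N:1]1[CH2:2][C@H:7](C)[CH:5]=[CH:6]1`: C2-C7 is the one bond that forms, and nothing breaks outright as drawn. N1-C2 drops to a single bond, C5-C7 drops to a single bond, and C6-C5 rises to a double bond. Reactant side: a formal plus on N1 and a formal minus on C6, with a methyl group on C7 and a carbon carrying two methoxy groups on N1. Product side: no formal charges, and a five-membered ring of N1, C2, C7, C5 and C6, with the methyl-bearing C7 now a stereocentre. The step drawn here, read from left to right, is a 1,5-electrocyclisation of a C-vinyl azomethine ylide.

Note to self on the setup: the saddle point and the minima on both sides were optimised at B3LYP-D3(BJ)/def2-SVP, and every other level here is a single point on those structures. What is open? How high is the climb to the saddle point where C2-C7 forms? How far does that number differ from level to level? And how far does the reaction energy differ?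

What follows is electronic energy at B3LYP-D3(BJ)/def2-SVP in the gas phase, with each barrier counted from the reactant at its lowest located minimum, wherever nothing else is named. For the ring closure, the calculation finds an 8.4 kcal/mol barrier above the reactant at its lowest located minimum, in electronic energy at B3LYP-D3(BJ)/def2-SVP in the gas phase.

Two of the single points keep the basis set of the geometry and swap the method. One of them gives a 7.4 kcal/mol barrier above the reactant at its lowest located minimum, in electronic energy at PBE0-D3(BJ)/def2-SVP//B3LYP-D3(BJ)/def2-SVP in the gas phase. The other gives a 7.5 kcal/mol barrier above the reactant at its lowest located minimum, in electronic energy at ωB97X-D/def2-SVP//B3LYP-D3(BJ)/def2-SVP in the gas phase. The remaining two change the basis set as well. Here the saddle point comes out with a 6.9 kcal/mol barrier above the reactant at its lowest located minimum, in electronic energy at ωB97M-V/def2-TZVP//B3LYP-D3(BJ)/def2-SVP in the gas phase. The last one gives a 7.7 kcal/mol barrier above the reactant at its lowest located minimum, in electronic energy at M06-2X/6-311+G(d,p)//B3LYP-D3(BJ)/def2-SVP in the gas phase.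

Now the reaction energies, in the same order, starting from the geometry's own level. The closed ring comes out with a -40.8 kcal/mol reaction energy between the reactant and the product, each at its lowest located minimum, in electronic energy at B3LYP-D3(BJ)/def2-SVP in the gas phase. The two single points on the same basis set give a -46.6 kcal/mol reaction energy between the reactant and the product, each at its lowest located minimum, in electronic energy at PBE0-D3(BJ)/def2-SVP//B3LYP-D3(BJ)/def2-SVP in the gas phase and a -49.3 kcal/mol reaction energy between the reactant and the product, each at its lowest located minimum, in electronic energy at ωB97X-D/def2-SVP//B3LYP-D3(BJ)/def2-SVP in the gas phase. The remaining two give a -49.2 kcal/mol reaction energy between the reactant and the product, each at its lowest located minimum, in electronic energy at ωB97M-V/def2-TZVP//B3LYP-D3(BJ)/def2-SVP in the gas phase and a -46.0 kcal/mol reaction energy between the reactant and the product, each at its lowest located minimum, in electronic energy at M06-2X/6-311+G(d,p)//B3LYP-D3(BJ)/def2-SVP in the gas phase.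

Back to the barrier, for the shifts against the geometry's own level, keeping the order used above. From B3LYP-D3(BJ)/def2-SVP to ωB97X-D/def2-SVP//B3LYP-D3(BJ)/def2-SVP the barrier, counted from the reactant at its lowest located minimum, moves by 0.9 kcal/mol: the two values count as about the same; both barriers are in electronic energy in the gas phase. Next, from B3LYP-D3(BJ)/def2-SVP to ωB97M-V/def2-TZVP//B3LYP-D3(BJ)/def2-SVP the barrier, counted from the reactant at its lowest located minimum, falls by 1.5 kcal/mol; both barriers are in electronic energy in the gas phase. Then, from B3LYP-D3(BJ)/def2-SVP to M06-2X/6-311+G(d,p)//B3LYP-D3(BJ)/def2-SVP the barrier, counted from the reactant at its lowest located minimum, moves by 0.7 kcal/mol: the two values count as about the same; both barriers are in electronic energy in the gas phase.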